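What sits on the reacting atoms? The step as drawn is `CC(C)C[C@H:1]([CH3:9])[N+:2](C)(C)[O-:6]>>CC(C)C[CH:1]=[CH2:9].C[N:2](C)[OH:6]`.

The step drawn here, read from left to right, is a Cope elimination.

What does the left side hold? It holds one molecule, `CC(C)C[C@H:1]([CH3:9])[N+:2](C)(C)[O-:6]`. C1 bears one hydrogen, an isobutyl group, C9 and N2, and it is a stereocentre as drawn. C9 is a methyl carbon, and H9 is one of its three hydrogens. N2 bears C1, two methyl groups and O6. N2 carries a formal positive charge and O6 a formal negative charge, within a molecule that is neutral overall.

What does the right side hold? It holds two neutral molecules. The first is the alkene `CC(C)C[CH:1]=[CH2:9]`, in which C1 bears one hydrogen and the isobutyl group, and C9 is a methylene end. The second is dimethylhydroxylamine, `C[N:2](C)[OH:6]`, in which N2 bears two methyl groups and O6, and O6 bears the former H9. Neither N2 nor O6 has a formal charge here.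

Which bonds differ between the two sides? H9-O6 is the new bond. C9-H9 and C1-N2 are gone. C1-C9 rises to a double bond. H9 passes from C9 to O6.

Reaction energies are differences between the separate, relaxed molecules of the two sides; the energies are electronic, in the gas phase; the geometries come from B3LYP-D3(BJ)/def2-SVP and stay the same at both levels.

This step's reaction energy reads -1.9 kcal/mol at B3LYP/def2-SVP and 6.3 kcal/mol at B3LYP-D3(BJ)/def2-SVP; the shift is +8.2 kcal/mol; so the reaction energy changes sign with the level.

Among the 61 steps counted for this class, shifts run from +6.5 kcal/mol to +10.3 kcal/mol in eight cases of ten, with a median of +8.2 kcal/mol; among those counted, this step lies inside that span.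

For a further step of this class, the reaction energy at B3LYP-D3(BJ)/def2-SVP is estimated as the one at B3LYP/def2-SVP plus 8.2 kcal/mol, with a margin of 2.1 kcal/mol, that span's farthest reach from its median; what the margin covers is the shift's spread among the counted steps, not the error of either level.

On this step -1.9 kcal/mol plus 8.2 kcal/mol gives 6.3 kcal/mol, which is the value computed at B3LYP-D3(BJ)/def2-SVP to the tenth.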